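`CC(C)(C)C1([S@@H+:5][SiH2-:2])CC1>>CC(C)(C)C1([S:5][SiH3:2])CC1`

`FC(F)(F)c1ccc(C2([S@@H+:5][SiH2-:2])CC2)cc1>>FC(F)(F)c1ccc(C2([S:5][SiH3:2])CC2)cc1`

The two reactions drawn here belong to one class: read from left to right, each is a shift of a hydrogen from sulfur to silicon in the Lewis adduct of a silylene with a single thiol molecule, the second half of the insertion into the S-H bond, computed in the gas phase.

Same in both: the reacting core. S5 carries a formal plus charge and three bonds, to a ring carbon, to Si2 and to H5. Si2 sits next to it with a formal minus charge and two hydrogens of its own, which stay put as drawn. The ring is a cyclopropane, three carbons. One of them bears both the sulfur and the varied group; the other two are plain methylenes. Bond changes, told once for both members: Si2-H5 forms and S5-H5 breaks, in the same step, so H5 passes from S5 over to Si2.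

The one change sits on that substituted ring carbon. The tert-butyl member has a tert-butyl group there; the 4-(trifluoromethyl)phenyl member has a benzene ring with a trifluoromethyl group para to the point of attachment. Either way the varied group stands on the carbon next to S5, and that carbon neither gains nor loses a bond as drawn. Products: in each member a neutral sulfide with the formal charges gone, S5 with two bonds, to the ring carbon and to Si2, and Si2 a silyl group with three hydrogens, H5 among them.

Both kinds of energy are computed on one set of geometries, optimised at B3LYP-D3(BJ)/def2-SVP, with the harmonic frequencies from there; for either member a barrier is the height above the reactant at its lowest located minimum; every barrier below is computed at B3LYP-D3(BJ)/def2-SVP in the gas phase; at 1.0 kcal/mol or less a gap counts as too close to call; zero-point-corrected means that the zero-point energy of the harmonic vibrations is added to the electronic energy.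

For the tert-butyl member the barrier in electronic energy is 17.5 kcal/mol, for the 4-(trifluoromethyl)phenyl member it is 15.3 kcal/mol; the gap is 2.2 kcal/mol, and the lower barrier is the 4-(trifluoromethyl)phenyl member's.

The tert-butyl member's barrier stands at 15.2 kcal/mol and the 4-(trifluoromethyl)phenyl member's at 12.8 kcal/mol in the zero-point-corrected energy: the two lie 2.4 kcal/mol apart, and the 4-(trifluoromethyl)phenyl member has the lower barrier.

With the change of the kind of energy the tert-butyl member's barrier moves by -2.3 kcal/mol and the 4-(trifluoromethyl)phenyl member's by -2.5 kcal/mol; the 4-(trifluoromethyl)phenyl member's barrier less the tert-butyl member's makes a gap of -2.2 kcal/mol before the change and of -2.4 kcal/mol after, a move of 0.2 kcal/mol.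

With 157 pairs of 136 reactions of this class counted, a gap moves by 0.1 kcal/mol in the median where a barrier moves by 2.3 kcal/mol (sizes alone), and by 0.2 kcal/mol or less in eight pairs of ten; taken over the 58 pairs whose gap is called in electronic energy: the same order in the zero-point-corrected energy in 57, the other order in none, too close to call in 1; this pair is one of those counted.

With a further pair of the class in view, the gap in the zero-point-corrected energy is estimated as the gap in electronic energy, plus or minus 0.2 kcal/mol in eight cases of ten; the barriers themselves move at least twice as far: 2.3 kcal/mol in the median against 0.1 kcal/mol; these numbers leave aside how near the harmonic treatment comes to the truth.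

This pair's own move of the gap, 0.2 kcal/mol, lies within the 0.2 kcal/mol that covers eight cases of ten; the order of the two holds, with the 4-(trifluoromethyl)phenyl member the lower in electronic energy as in the zero-point-corrected energy.

How often such an estimate holds was counted on some computed cases of the class; for further cases it may hold less often.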